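`C/[N+:5]([O-:9])=[CH:6]/c1ccc(F)cc1.[CH:7]#[CH:2]>>C[N:5]1[O:9][CH:2]=[CH:7][C@H:6]1c1ccc(F)cc1`

`C/[CH:6]=[N+:5](/C)[O-:9].[CH:7]#[CH:2]>>C[C@@H:6]1[N:5](C)[O:9][CH:2]=[CH:7]1`

Taken from left to right as drawn, the one reaction is a 1,3-dipolar cycloaddition of a nitrone to an alkyne and so is the other.

One swap separates the two drawings: the group on C6 is 4-fluorophenyl in the 4-fluorophenyl member and methyl in the methyl member. Left-hand side, for both members: a nitrone, with N5 double-bonded to C6 and single-bonded to O9, a formal plus charge on N5 and a formal minus charge on O9, next to acetylene, with C7 triple-bonded to C2. Right-hand side, for both members: one neutral molecule holding a ring of five atoms, in the sequence N5, O9, C2, C7, C6. Two bonds are new on the right: C6-C7 forms and O9-C2 forms. No bond between labelled atoms is gone entirely. C6-N5 drops to a single bond, and C7-C2, triple on the left-hand side, is double on the right-hand side. The formal charges on N5 and O9 are gone. Note for later: the changed group sits directly on C6, an atom whose bonds change, on both sides of each reaction. On the left-hand side that puts it next to N5. On the right-hand side C6 is the ring atom between N5 and C7, so the group is next to both of those and further off from O9 and C2.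

For both members the reaction energy is taken between the separate, relaxed molecules of the two sides, right-hand side less left-hand side; the same structures, those optimised at B3LYP-D3(BJ)/def2-SVP, are used at both levels; gas phase and electronic energy are common to the four reaction energies; lower means more negative or less positive, and a lower member is named only where the two differ by more than 1.0 kcal/mol.

The reaction energies at B3LYP-D3(BJ)/def2-SVP are -44.7 kcal/mol (the 4-fluorophenyl member) and -49.4 kcal/mol (the methyl member); the difference comes to 4.7 kcal/mol, and the lower value belongs to the methyl member.

The 4-fluorophenyl member's reaction energy at ωB97M-V/def2-TZVP amounts to -46.6 kcal/mol, the methyl member's to -49.1 kcal/mol; the difference comes to 2.5 kcal/mol, and the lower value belongs to the methyl member.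

The difference, the methyl member's reaction energy less the 4-fluorophenyl member's, is itself a reaction energy: that of a formal exchange, the methyl member's reaction run forwards and the 4-fluorophenyl member's run backwards.

Putting ωB97M-V/def2-TZVP in place of B3LYP-D3(BJ)/def2-SVP shifts the 4-fluorophenyl member's reaction energy by -1.9 kcal/mol and the methyl member's by +0.3 kcal/mol; the difference between the two changes by 2.2 kcal/mol, from -4.7 kcal/mol to -2.5 kcal/mol.

For this class the count runs over 293 pairs, which draw on 297 reactions: a reaction energy shifts by 0.9 kcal/mol in the median, a difference by 0.7 kcal/mol (sizes only); eight in ten differences change by 1.9 kcal/mol at most; a lower member can be named at B3LYP-D3(BJ)/def2-SVP in 188 pairs: at ωB97M-V/def2-TZVP the same member is lower in 174, the other in none, and the call is too close in 14; this pair is part of that count.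

For one more pair from the class, the difference at B3LYP-D3(BJ)/def2-SVP is kept as the estimate at ωB97M-V/def2-TZVP, with 1.9 kcal/mol either way covering eight cases out of ten; the ranking is kept in 174 of 188 ranked pairs; single reaction energies are shifted more, but less than twice as much: 0.9 kcal/mol against 0.7 kcal/mol in the median; whether either level is right in itself, these counts do not say.

The rule, applied to this pair, misses by 2.2 kcal/mol, outside the 1.9 kcal/mol allowed; at B3LYP-D3(BJ)/def2-SVP as at ωB97M-V/def2-TZVP, the lower reaction energy belongs to the methyl member.

How often such an estimate holds was counted on some computed cases of the class; for further cases it may hold less often.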